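`C[C:2]1=[CH:3]C[CH:4]=[CH:6]1.FC(F)(F)[CH:7]=[O:8]>>C[C:2]1=[CH:6][C@H:4]2C[C@@H:3]1[O:8][C@@H:7]2C(F)(F)F`

`N#C[C:2]1=[CH:3]C[CH:4]=[CH:6]1.FC(F)(F)[CH:7]=[O:8]>>N#C[C:2]1=[CH:6][C@@H:4]2C[C@H:3]1[O:8][C@H:7]2C(F)(F)F`

The two reactions drawn here belong to one class: read from left to right, each is a hetero-Diels-Alder reaction of a diene with a heterodienophile.

Same in both, so noted once: the heterodienophile is trifluoroacetaldehyde, with C7 double-bonded to O8 and a trifluoromethyl group on C7. In the methyl member and the cyano member alike, the diene is a substituted cyclopentadiene. Its double bonds are C2-C3 and C4-C6, linked by the single bond C6-C2, and an unlabelled methylene carbon closes the five-membered ring between C3 and C4. So C3 and C4 are the diene's ends.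

C4-C7 forms and C3-O8 forms. Nothing breaks outright. C7-O8 drops to a single bond, C2-C3 drops to a single bond, C4-C6 drops to a single bond, and C6-C2 rises to a double bond.

The one change between the members is the group on C2: a methyl group in the methyl member, a cyano group in the cyano member. No new bond reaches C2 itself. Its neighbour C3 is the atom that bonds to O8, so the group sits next to a bond-forming atom.

Each product is a bridged bicycle. The five-membered carbon ring survives, with the methylene carbon as the bridge, and a new six-membered ring runs through C3, O8, C7, C4, C6 and C2. The remaining ring double bond lies between C2 and C6.

For either member a barrier is the height above the separated molecules; a gap is called only where it is larger than 1.0 kcal/mol; the geometries come from B3LYP-D3(BJ)/def2-SVP for both kinds of energy, the harmonic frequencies from the same level; every barrier below is computed at B3LYP-D3(BJ)/def2-SVP in the gas phase; to get the zero-point-corrected energy, the harmonic vibrations' zero-point energy is added to the electronic energy. The members are compared by their exo transition states, and the endo ones are left out.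

The methyl member's barrier stands at 7.4 kcal/mol and the cyano member's at 10.3 kcal/mol in electronic energy: the methyl member has the lower one, by 2.9 kcal/mol.

In the zero-point-corrected energy one finds a barrier of 9.6 kcal/mol for the methyl member and of 12.4 kcal/mol for the cyano member: the two lie 2.8 kcal/mol apart, and the methyl member has the lower barrier.

From electronic energy to the zero-point-corrected energy the methyl member's barrier moves by +2.2 kcal/mol and the cyano member's by +2.1 kcal/mol; taken as the cyano member's barrier less the methyl member's, the gap is +2.9 kcal/mol in electronic energy and +2.8 kcal/mol in the zero-point-corrected energy, a move of 0.1 kcal/mol.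

Among 509 counted pairs that 516 reactions of the class form, a single barrier moves by a median of 2.1 kcal/mol, the gap of a pair by a median of 0.2 kcal/mol, signs left aside; eight of ten gaps keep within 0.4 kcal/mol; 357 of the pairs have a gap that is called in electronic energy: in the zero-point-corrected energy the order is kept in 344 of these, turned round in none and too close to call in 13; this pair is among those counted.

Turning to a further pair of the class, the gap in electronic energy carries over to the zero-point-corrected energy as it is, within 0.4 kcal/mol in eight cases of ten; a barrier by itself moves by 2.1 kcal/mol in the median, at least twice as far as a gap (0.2 kcal/mol); how true the harmonic treatment is lies outside these numbers.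

For this pair the gap's move is 0.1 kcal/mol: within the 0.4 kcal/mol of eight in ten; the order of the two holds, with the methyl member the lower in electronic energy as in the zero-point-corrected energy.

How often such an estimate holds was counted on some computed cases of the class; for further cases it may hold less often.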